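What sits on the reacting atoms in `Br[C:8]#[N+:6][O-:1].O=C[C:5](F)=[CH2:2]>>O=C[C@:5]1(F)[O:1][N:6]=[C:8](Br)[CH2:2]1`? One partner is a short chain: bromine on C8, C8 triple-bonded to N6, and N6 singly bonded to O1. N6 carries the formal positive charge and O1 the formal negative charge. The other partner has three carbons: C2 is a methylene end, doubly bonded to C5, and C5 carries a fluorine and an aldehyde group.

Which ends meet? The chain offers C8 and O1, and the carbon-carbon double bond offers C2 and C5. In the product as drawn, the methylene carbon C2 is bonded to C8, which still bears its bromine, and C5 is bonded to O1.

What does the product look like? It holds a ring of five atoms, running O1, N6, C8, C2, C5 and back to O1. N6 and C8 are doubly bonded in that ring. C5 now carries four different groups, namely O1, C2, the fluorine and the aldehyde group, and the aldehyde group stands outside the ring, drawn unchanged.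

And the step itself? At the saddle point the reacting atoms form a ring of five atoms, and the aldehyde's carbonyl group lies s-cis to the reacting C2-C5 double bond. C8-C2 and O1-C5 form in the same step.

How high is the barrier to this step? Each number in a solvent rests on single points at the gas-phase geometries, in electronic energy at B3LYP-D3(BJ)/def2-SVP, and is set against the gas phase; the barrier is counted from the complex of the two partners; up to 0.5 kcal/mol counts as about the same. For this step the calculation finds a barrier of 8.8 kcal/mol in the gas phase.

In the conductor-like model acetonitrile leaves the barrier unchanged to the tenth of a kcal/mol and toluene raises it by 0.1 kcal/mol: both count as about the same as in the gas phase. In SMD acetonitrile lowers the barrier by 0.6 kcal/mol and toluene lowers it by 0.2 kcal/mol: the second counts as about the same as in the gas phase. For acetonitrile SMD leaves the barrier 0.6 kcal/mol below the conductor-like model's, the larger of the two gaps between the models.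

The charges are IAO charges. The labelled atoms are the oxygen O1, the methylene carbon C2, the fluorine-bearing carbon C5, the nitrogen N6 and the bromine-bearing carbon C8: C8-C2 and O1-C5 are new bonds, C8-N6 drops to a double bond and C2-C5 drops to a single bond. At the transition state the labelled atoms bear 0.19 e less charge, signs aside, than at the reactant end of the path. In every 100 steps computed alike whose labelled atoms bear over 0.10 e less charge, signs aside, at the transition state, acetonitrile in the conductor-like model lowers the barrier in 31, raises it in 33 and leaves it about the same in 36: this step belongs to the 36 with about the same barrier; in SMD acetonitrile lowers this step's barrier.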